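Question: for the breakdown of `C=[C:6]([NH:7]N)[O:9][CH2:3]C` into `CCNN` and `C=C=O`, describe the step from its structures and state what barrier each level of theory assigns to it.

Answer. At the saddle point the reacting atoms C3, O9, C6 and N7 form a ring of four atoms, and every bond that changes lies in that ring. The labelled reaction is `C=[C:6]([O:9][CH2:3]C)[NH:7]N>>C[CH2:3][NH:7]N.C=[C:6]=[O:9]`. In the reactant, C6 carries three things: a terminal methylene group through a double bond, the oxygen O9 and the nitrogen N7. O9 holds the ethyl group through C3, and N7 bears a hydrogen and the terminal amino group. The products show what has to happen. C3 ends up on nitrogen, so C3-N7 forms. The ethyl group leaves its oxygen, so C3-O9 breaks. The hydrazine fragment leaves the central carbon, so N7-C6 breaks. What remains of C6 and O9 is drawn with a double bond in the second product, so C6-O9 rises to a double bond. In sum, the ethyl carbon passes from O9 to N7 across the ring while C6 gives up its nitrogen.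

The saddle point and the minima on both sides of it were optimised at B3LYP-D3(BJ)/def2-SVP; every other level is a single point on those geometries. Two questions are open. How high is the barrier of this step at the level of the geometries? What do the remaining levels make of the same step?

A convention comes before any number: energies are given in electronic energy at B3LYP-D3(BJ)/def2-SVP in the gas phase, unless something else is named, and a barrier is counted from the minimum at the reactant end of the path. Taking the two levels in the small basis set and then the two in the triple-zeta basis set, the barrier in electronic energy above the minimum at the reactant end of the path in the gas phase, always with the saddle point and the minima on both sides as optimised at B3LYP-D3(BJ)/def2-SVP, comes to 65.0 kcal/mol at B3LYP-D3(BJ)/def2-SVP, 65.8 kcal/mol at B3LYP/def2-SVP, 74.2 kcal/mol at M06-2X/def2-TZVP and 70.7 kcal/mol at ωB97M-V/def2-TZVP.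

The reaction energy is the next quantity to ask about. The level of the geometries yields a reaction energy of 9.5 kcal/mol in electronic energy between the minima at the two ends of the path at B3LYP-D3(BJ)/def2-SVP in the gas phase. Leaving out the dispersion term brings a reaction energy of 9.2 kcal/mol in electronic energy between the minima at the two ends of the path at B3LYP/def2-SVP//B3LYP-D3(BJ)/def2-SVP in the gas phase. The third level assigns a reaction energy of 10.1 kcal/mol in electronic energy between the minima at the two ends of the path at M06-2X/def2-TZVP//B3LYP-D3(BJ)/def2-SVP in the gas phase. From the fourth level comes a reaction energy of 8.4 kcal/mol in electronic energy between the minima at the two ends of the path at ωB97M-V/def2-TZVP//B3LYP-D3(BJ)/def2-SVP in the gas phase.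

Now the shifts of the barrier against the level of the geometries, in the same order. For the dispersion term, at B3LYP-D3(BJ)/def2-SVP, in electronic energy, the D3(BJ) dispersion term moves the barrier, counted from the minimum at the reactant end of the path, by 0.8 kcal/mol, which counts as about the same. For the third level, in electronic energy in the gas phase, the change from B3LYP-D3(BJ)/def2-SVP to M06-2X/def2-TZVP//B3LYP-D3(BJ)/def2-SVP raises the barrier, counted from the minimum at the reactant end of the path, by 9.2 kcal/mol. For the fourth level, in electronic energy in the gas phase, the change from B3LYP-D3(BJ)/def2-SVP to ωB97M-V/def2-TZVP//B3LYP-D3(BJ)/def2-SVP raises the barrier, counted from the minimum at the reactant end of the path, by 5.6 kcal/mol.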